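`[H]/N=[CH:5]\[CH:9]=C.N[NH:7]O`

The bonds of this step change in a ring of four reacting atoms at the saddle point, C5, C9, H7 and N7, in the reaction `[H]/N=[CH:5]\[CH:9]=C.N[NH:7]O>>C=[CH2:9].[H]/N=[CH:5]\[N:7](N)O`. A class here gathers steps in which the same bonds change; in this step a carbon-hydrogen bond forms, a carbon-nitrogen bond forms, a carbon-carbon bond breaks and a hydrogen-nitrogen bond breaks; its fellow members are steps that start from two molecules, from a public data set, recomputed here. The sorting looks at the changing bonds and at which of them share an atom, at nothing beyond in the molecules; the members hold up to 10 non-hydrogen atoms.

One reactant, `[H]/N=[CH:5]\[CH:9]=C`, is an open chain of four heavy atoms. An imine nitrogen with its own hydrogen is double-bonded to C5, C5 bears one hydrogen and a single bond to C9, and C9 bears one hydrogen and a double bond to a terminal methylene. The other reactant, `N[NH:7]O`, is a chain of two nitrogens and an oxygen, whose central atom N7 bears H7, a hydroxyl group and an amino group. Neither reactant carries a formal charge. C5-C9, the single bond between the imine carbon and the vinyl unit, breaks, and N7-H7 breaks. N7-C5 forms and H7-C9 forms. The new N7-C5 bond gives `[H]/N=[CH:5]\[N:7](N)O`, in which C5 bears the imine nitrogen, one hydrogen and N7, while N7 bears C5, the hydroxyl group and the amino group. The new H7-C9 bond gives ethene, `C=[CH2:9]`, whose C9 bears the former H7 in the place of C5.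

Both barriers count from the separated molecules, at B3LYP-D3(BJ)/def2-SVP in the gas phase, with geometries and harmonic frequencies of that level; in this class two molecules meet at the saddle point. The zero-point energy is the vibrational energy left at absolute zero; the saddle point's share less the starting point's is added to the electronic barrier. With zero-point energy the barrier of this step reads 70.1 kcal/mol, in electronic energy 73.5 kcal/mol: they differ by the correction, -3.4 kcal/mol. In the 88 steps counted for this class the median correction is -1.9 kcal/mol, four in five from -2.9 kcal/mol to -0.5 kcal/mol; this step's correction lies under that range. Taking 1.9 kcal/mol off the electronic barrier of each of these steps gave the one with zero-point energy to within 1.4 kcal/mol in at least four cases in five: the margin to keep. 73.5 kcal/mol less 1.9 kcal/mol leaves 71.6 kcal/mol; computed: 70.1 kcal/mol; the gap, 1.5 kcal/mol, lies outside the margin. B3LYP-D3(BJ)/def2-SVP puts this step's electronic barrier too low: on the same geometries ωB97M-V/def2-TZVP gives 80.7 kcal/mol.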